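When people quote "the barrier" for this step, which number do they mean?

Start with the bonds that have to change in `CC[C@:7]1([O:1]C)[N:2]=[N:3]1>>CC[C:7][O:1]C.[N:2]#[N:3]`: C7-N2 and C7-N3 break, and no bond is drawn as forming. N2-N3 is drawn double in the ring and triple in the departing molecule, and C7 ends up with two neighbours, the carbon of the ethyl group and O1. The step drawn here, read from left to right, is a loss of dinitrogen from a diazirine to a carbene.

So what is open? How high does the saddle point stand above the reactant, and how far does that figure move when the kind of energy changes? How far does it move when only the level changes?

Every answer needs a stated convention. What follows is electronic energy at ωB97M-V/def2-TZVP on geometries from B3LYP-D3(BJ)/def2-SVP in the gas phase wherever nothing else is named, with each barrier counted from the minimum at the reactant end of the path. On that footing the step faces a barrier in electronic energy above the minimum at the reactant end of the path at ωB97M-V/def2-TZVP//B3LYP-D3(BJ)/def2-SVP in the gas phase that comes to 29.7 kcal/mol. That is the bare electronic energy, and the same saddle point can be read in other kinds of energy, one at a time.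

Take zero-point energy next: the calculation places a barrier in electronic energy with zero-point energy above the minimum at the reactant end of the path at ωB97M-V/def2-TZVP//B3LYP-D3(BJ)/def2-SVP in the gas phase that comes to 27.9 kcal/mol on the step. The next term is the heat taken up at constant pressure in passing from the reactant to the saddle point, with thermal motion counted at both ends. For this step we find a barrier in enthalpy above the minimum at the reactant end of the path at ωB97M-V/def2-TZVP//B3LYP-D3(BJ)/def2-SVP in the gas phase that comes to 27.9 kcal/mol.

Free energy comes next, with all modes harmonic: here we have a barrier in free energy (harmonic, 1 atm) above the minimum at the reactant end of the path at ωB97M-V/def2-TZVP//B3LYP-D3(BJ)/def2-SVP in the gas phase that comes to 28.2 kcal/mol. Handling the low modes differently leaves us with a barrier in free energy (low modes after Grimme, 1 atm) above the minimum at the reactant end of the path at ωB97M-V/def2-TZVP//B3LYP-D3(BJ)/def2-SVP in the gas phase that comes to 27.9 kcal/mol. The standard state is the remaining choice. With harmonic modes, that choice gives a barrier in free energy (harmonic, 1 M) above the minimum at the reactant end of the path at ωB97M-V/def2-TZVP//B3LYP-D3(BJ)/def2-SVP in the gas phase that comes to 28.2 kcal/mol. With the low modes handled as just described, it gives a barrier in free energy (low modes after Grimme, 1 M) above the minimum at the reactant end of the path at ωB97M-V/def2-TZVP//B3LYP-D3(BJ)/def2-SVP in the gas phase that comes to 27.9 kcal/mol.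

Now hold the geometries fixed and change only the level of theory. With the saddle point and the minima on both sides kept as optimised at B3LYP-D3(BJ)/def2-SVP, the barrier in electronic energy above the minimum at the reactant end of the path in the gas phase comes to 27.9 kcal/mol at B3LYP-D3(BJ)/def2-SVP, 26.0 kcal/mol at B3LYP-D3(BJ)/6-31G(d), 30.4 kcal/mol at ωB97X-D/def2-TZVP and 29.7 kcal/mol at ωB97M-V/def2-TZVP. What do the shifts come to, set against the level of the geometries themselves? In electronic energy in the gas phase, the change from B3LYP-D3(BJ)/def2-SVP to B3LYP-D3(BJ)/6-31G(d)//B3LYP-D3(BJ)/def2-SVP lowers the barrier, counted from the minimum at the reactant end of the path, by 1.9 kcal/mol. Likewise, in electronic energy in the gas phase, the change from B3LYP-D3(BJ)/def2-SVP to ωB97X-D/def2-TZVP//B3LYP-D3(BJ)/def2-SVP raises the barrier, counted from the minimum at the reactant end of the path, by 2.5 kcal/mol.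

Where does the step lead? It leads to the carbene `CC[C]OC` and `N#N`. One calculation ends on a reaction energy of 2.1 kcal/mol in electronic energy between the minima at the two ends of the path at B3LYP-D3(BJ)/def2-SVP in the gas phase. Another ends on a reaction energy of -3.3 kcal/mol in electronic energy between the minima at the two ends of the path at ωB97M-V/def2-TZVP//B3LYP-D3(BJ)/def2-SVP in the gas phase.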